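The forecaster could see the structures, the bonds that change, the level and the medium. It could see no number of the calculation. The reaction in front of it was this one: `COC(=O)C[C:7]#[N+:3][S-:8].c1cc([CH:2]=[CH2:9])co1>>COC(=O)C[C:7]1=[N:3][S:8][CH2:9][C@@H:2]1c1ccoc1`

The step drawn here, read from left to right, is a 1,3-dipolar cycloaddition of a nitrile sulfide to an alkene.

Partner A is `COC(=O)C[C:7]#[N+:3][S-:8]`, which bears N3, C7 and S8, and partner B is `[CH2:9]=[CH:2]c1ccoc1`, which bears C2 and C9. Partner A runs from the ester group through a methylene to C7, C7 is drawn with a triple bond to N3, and N3 carries S8. Partner B has a vinyl group on a furan ring: C2 is the vinyl carbon attached to the ring, and C9 is the terminal one. Two bonds form, C7-C2 and S8-C9. C2-C9 drops to a single bond, and C7-N3 is drawn double in the product. The product carries a five-membered ring, with the ester-bearing methylene outside it and the furan ring on one of its carbons.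

What would somebody with only these structures say about the height of the barrier? The forecaster reasoned that partner A would be a high-energy, short-lived molecule. It expected a strongly exothermic step. The forecaster thought that the furan ring conjugated with the vinyl group would raise the frontier orbital of the alkene. That should lower the barrier relative to a plain alkene.

What lengths should the new bonds have at the saddle point? The forecaster reasoned that sulfur would form long bonds. It expected S8-C9 to be the longer of the two new bonds there.

And where on the path should the saddle point lie? The forecaster concluded that a strongly exothermic step should reach its transition state early.

Now the calculation takes over, with the energies. Barriers are counted from the separated molecules; unless something else is named they are given in electronic energy, in the gas phase, at ωB97M-V/def2-TZVP//B3LYP-D3(BJ)/def2-SVP. The path runs in one stage. The step as a whole comes with a reaction energy of -53.4 kcal/mol in electronic energy between the separate, relaxed molecules of the two sides at ωB97M-V/def2-TZVP//B3LYP-D3(BJ)/def2-SVP in the gas phase. What of the climb to the saddle point? With the saddle point and the minima on both sides kept as optimised at B3LYP-D3(BJ)/def2-SVP, the barrier in electronic energy above the separated molecules in the gas phase comes to 4.9 kcal/mol at B3LYP-D3(BJ)/def2-TZVP, 5.3 kcal/mol at M06-2X/6-31G(d) and 6.1 kcal/mol at ωB97M-V/def2-TZVP. The blind forecast of 13.0 kcal/mol for the barrier in electronic energy above the separated molecules at ωB97M-V/def2-TZVP//B3LYP-D3(BJ)/def2-SVP in the gas phase lies 6.9 kcal/mol over the calculated value.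

What do the new bonds measure? For the carbon end, the path ends with C7-C2 measuring 1.53 Å at the product end of the path, and the saddle point shows C7-C2 measuring 2.24 Å at the transition state. The forecast of 2.25 Å for C7-C2 is 0.01 Å longer than the calculated value and counts as a hit. The sulfur side ends the path with S8-C9 measuring 1.85 Å at the product end of the path, and the saddle point shows S8-C9 measuring 2.65 Å at the transition state. The forecast of 2.65 Å for S8-C9 is exactly the calculated value and counts as a hit.

How much of the bonding has changed at that point? Charges are IAO charges and bond orders are Wiberg bond orders in the IAO basis, at B3LYP-D3(BJ)/def2-SVP. The forming bonds carry a bond order of 0.28 for C7-C2 at the transition state and a bond order of 0.30 for S8-C9. The bonds that the partners brought along stand at a bond order of 2.18 for C7-N3 and a bond order of 1.59 for C2-C9. The sulfur terminus shows a charge of -0.14 e on S8 at the reactant end of the path and a charge of 0.03 e on S8 at the transition state. Between the molecules, partner A has given up 0.04 e of charge at the transition state, and partner B has taken up 0.04 e of charge at the transition state.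

Measured against the product, C7-C2 has covered 29% of the way to its product bond order at the transition state, and S8-C9 has covered 31% of the way to its product bond order. At the transition state, S8-C9 and C7-C2 are about equally far along. On average the two forming bonds stand at 30% of their change in bond order at the transition state. As for where the saddle point lies on the path, the blind forecast that the transition state would be early holds: the saddle point is early.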